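The forecaster could see the drawn structures and the bonds that change, and it could see no number from the calculation. The reaction as drawn: `c1(Nc2c(-c3ncccc3)nc3[cH:1][c:3](ccn32)[O:6][C:5]([CH:2]=[CH2:8])(C)C)cc(F)ccc1>>n1c(cccc1)-c1nc2n(c1Nc1cc(F)ccc1)C=C[C:3]([C@H:1]2[CH2:8][CH:2]=[C:5](C)C)=[O:6]`. No energy and no length of any kind was in its hands.

As drawn, the step is the Claisen rearrangement of an allyl aryl ether.

In the reactant, O6 joins C5 to C3 of the fused ring system. C5 carries two methyl groups and the vinyl group made of C2 and C8, and C1 is the ring CH next to C3. Between reactant and product, C8-C1 forms and C5-O6 breaks. O6-C3 becomes a double bond, which makes C3 a ketone carbon, and C3-C1 drops to a single bond. In the side chain, C2-C5 turns into a double bond and C8-C2 turns into a single bond.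

The forecaster reasoned that giving up the ring's aromatic character should cost energy. It expected several features to ease that cost. The forecaster reasoned that a tertiary C5 should have a weak bond to oxygen. It also expected the allyl fragment to be stabilized at C5. The forecaster thought that the bridgehead nitrogen should push electron density onto C1. It judged that the six-membered ring should be less strongly aromatic than benzene, and that dearomatization should then cost less. The forecaster expected C5-O6 to be stretched at the saddle point on account of that weak bond. It expected C8-C1 to be long there as well, since the transition state should keep the two termini apart.

Now for the calculation. The neural network potential OrbMol v2 yielded both energies and geometries. Numbers mean gas-phase electronic energy, counted from the path's first minimum.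

The step as a whole has a reaction energy that comes to -6.9 kcal/mol between the path's two minima. The climb to the saddle point is the number a chemist asks for next, and the step has a barrier that comes to 26.0 kcal/mol. The blind guess of 28.5 kcal/mol for the barrier proved 2.5 kcal/mol too high. One initial conformer stands behind the barrier.

Next comes the look of the saddle point. Wiberg bond orders were computed with GFN2-xTB. The two bonds that form and break show a C8-C1 bond order of 0.31 in the transition state and a C5-O6 bond order of 0.29. On the ring side, the structure has a C3-C1 bond order of 1.26 and an O6-C3 bond order of 1.44. On the side chain, it has a C2-C5 bond order of 1.37 and a C8-C2 bond order of 1.53.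

Then the distances, beginning with the bond to oxygen. The reactant has C5-O6 measuring 1.46 Å at the reactant end of the path, and the saddle point shows C5-O6 measuring 2.08 Å in the transition state. The forecast of 2.30 Å for C5-O6 came out 0.22 Å too long.

The new carbon-carbon bond comes last. The product has C8-C1 at 1.56 Å at the path's product end, and the saddle point shows C8-C1 of length 2.24 Å at the transition state. The guess of 2.40 Å for C8-C1 was 0.16 Å too long. The potential approximates ωB97M-V with def2-TZVPD. To match DFT on like steps, the energy of the saddle point was lowered by three tenths of a kcal/mol.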